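Only the drawing can be trusted before any calculation, so it comes first: `CC(=O)/[CH:4]=[N+:3](\C)[CH2-:9].C/[CH:2]=[CH:7]\CO>>CC(=O)[C@H:4]1[N:3](C)[CH2:9][C@H:7](CO)[C@@H:2]1C`. C4 carries an acetyl group and a hydrogen. N3 bears a methyl group and the formal positive charge. C9 is an unsubstituted methylene end with the formal negative charge. In the other partner, C2 bears a methyl group and C7 a hydroxymethyl group.

The step drawn here, read from left to right, is a 1,3-dipolar cycloaddition of an azomethine ylide to an alkene.

Two bonds form, C4-C2 and C9-C7. The drawn product is a five-membered ring with one nitrogen. The transition state in question is exo, with the acetyl carbonyl group s-cis to the C4-N3 double bond.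

What might one predict from these structures alone? The forecaster reasoned that a single acetyl group would leave the ylide high in energy and nucleophilic. It expected a low climb for that reason, even toward an unactivated alkene. The two alkene substituents should add something to the barrier. For the overall energy, the forecaster reasoned that two new single bonds would far outweigh the lost pi bond and the ylide's four-electron system. Loss of acetyl conjugation and the ring substituents should trim that gain a little.

To test any of this, a convention has to be fixed. Unless something else is named, an energy here is an electronic energy at ωB97M-V/def2-TZVP on geometries from B3LYP-D3(BJ)/def2-SVP in the gas phase and a barrier is counted from the separated molecules.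

How high is the saddle point, then? The calculation gives a barrier of 3.0 kcal/mol in electronic energy above the separated molecules at ωB97M-V/def2-TZVP//B3LYP-D3(BJ)/def2-SVP in the gas phase. The blind forecast of 13.0 kcal/mol for the barrier in electronic energy above the separated molecules at ωB97M-V/def2-TZVP//B3LYP-D3(BJ)/def2-SVP in the gas phase proved 10.0 kcal/mol too high.

Is that the only number to reckon with? Including zero-point motion brings a barrier of 4.2 kcal/mol in electronic energy with zero-point energy above the separated molecules at ωB97M-V/def2-TZVP//B3LYP-D3(BJ)/def2-SVP in the gas phase. Thermal terms then bring a barrier of 3.8 kcal/mol in enthalpy above the separated molecules at ωB97M-V/def2-TZVP//B3LYP-D3(BJ)/def2-SVP in the gas phase.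

The free energy of activation is the free energy of the transition state minus that of the starting point. The harmonic treatment supplies a barrier of 17.3 kcal/mol in free energy (harmonic, 1 atm) above the separated molecules at ωB97M-V/def2-TZVP//B3LYP-D3(BJ)/def2-SVP in the gas phase. What of the low modes? Handled after Grimme, they give a barrier of 17.7 kcal/mol in free energy (low modes after Grimme, 1 atm) above the separated molecules at ωB97M-V/def2-TZVP//B3LYP-D3(BJ)/def2-SVP in the gas phase. And the standard state? The other choice gives a barrier of 15.8 kcal/mol in free energy (low modes after Grimme, 1 M) above the separated molecules at ωB97M-V/def2-TZVP//B3LYP-D3(BJ)/def2-SVP in the gas phase. Its harmonic counterpart is a barrier of 15.4 kcal/mol in free energy (harmonic, 1 M) above the separated molecules at ωB97M-V/def2-TZVP//B3LYP-D3(BJ)/def2-SVP in the gas phase.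

One question remains about the count: where does it start? The reactant end of the path is a minimum of its own, the complex of the two partners. From there the saddle point shows a barrier of 11.0 kcal/mol in electronic energy above the complex of the two partners at ωB97M-V/def2-TZVP//B3LYP-D3(BJ)/def2-SVP in the gas phase. The corresponding free-energy count is a barrier of 12.5 kcal/mol in free energy (low modes after Grimme, 1 M) above the complex of the two partners at ωB97M-V/def2-TZVP//B3LYP-D3(BJ)/def2-SVP in the gas phase.

Where does the step lead? The molecules show a reaction energy of -64.2 kcal/mol in electronic energy between the separate, relaxed molecules of the two sides at ωB97M-V/def2-TZVP//B3LYP-D3(BJ)/def2-SVP in the gas phase. The blind forecast of -46.0 kcal/mol for the reaction energy in electronic energy between the separate, relaxed molecules of the two sides at ωB97M-V/def2-TZVP//B3LYP-D3(BJ)/def2-SVP in the gas phase proved 18.2 kcal/mol too high. The path shows a reaction energy of -45.3 kcal/mol in electronic energy between the minima at the two ends of the path at ωB97M-V/def2-TZVP//B3LYP-D3(BJ)/def2-SVP in the gas phase. The geometry method shows a reaction energy of -35.3 kcal/mol in electronic energy between the minima at the two ends of the path at B3LYP-D3(BJ)/def2-SVP in the gas phase.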